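Here is the drawing to work from: `COC(=O)[C:8]1=[C:10](c2ccccc2)[N:5](C)[C:3](=[O:4])[C:9]1=[O:7]>>COC(=O)[C:8](/[C:10](c1ccccc1)=[N:5]/C)=[C:9]=[O:7].[C-:3]#[O+:4]`. As drawn, from left to right, this step is a loss of carbon monoxide from a pyrrole-2,3-dione to an imidoylketene. In the starting dione the five-membered ring runs C8, C10, N5, C3, C9 and back to C8. N5 carries a methyl group and sits between C10 and the carbonyl carbon C3, whose oxygen is O4, making that side of the ring an amide link. The other neighbour of C3 is the ketone carbon C9, with O7 on it, and these two carbonyl carbons are adjacent. C10 bears a phenyl ring, C8 bears the methyl ester, and a carbon-carbon double bond joins C8 to C10.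

Two bonds break, N5-C3 and C3-C9, and both belong to the same carbon. C3 leaves with O4 as carbon monoxide, drawn with a formal minus charge on carbon and a formal plus charge on oxygen, and C3-O4 rises to a triple bond. What remains of the ring is an open chain. N5-C10 rises to a double bond, which makes that end an imine, with nitrogen bound to just two carbons, C10 and the methyl carbon. C8-C10 drops to a single bond. C9-C8 rises to a double bond, and C9 is now the middle carbon of the ketene, with C8 on one side and O7 on the other.

Nothing was optimised in a solvent model: the gas-phase geometries are kept, and the energy in such a model is computed on them as they are; the zero of every barrier is the reactant at its lowest located minimum; barriers are told in electronic energy, at B3LYP-D3(BJ)/def2-SVP. The barrier of this step is 46.0 kcal/mol in the gas phase, 51.6 kcal/mol in a conductor-like polarizable continuum model of acetonitrile: the change of medium shifts the barrier by +5.6 kcal/mol. Among the steps counted for the class, 245 in all, the barrier shifts by a median of +5.1 kcal/mol, in eight of ten steps by +4.0 kcal/mol to +6.0 kcal/mol; this step, itself counted, lies within that span. Turning to a further step of this class, its barrier in the gas phase plus 5.1 kcal/mol stands for the one in the conductor-like model of acetonitrile; the margin that goes with the estimate is 1.1 kcal/mol, the farthest that the span runs from its median; the margin takes up the spread of the shift: how near a continuum model comes to a real solvent is another matter. Carried out on this step, the rule gives 46.0 kcal/mol plus 5.1 kcal/mol, that is 51.1 kcal/mol; the barrier computed in the conductor-like model of acetonitrile is 51.6 kcal/mol, a distance of 0.5 kcal/mol, inside the margin; with nothing added the gap would be 5.6 kcal/mol.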